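In `CC(=O)/[CH:8]=[N+:2](/C)[O-:4].C[C:3]#[C:6]C1OCCO1>>CC(=O)[C@@H:8]1[N:2](C)[O:4][C:6](C2OCCO2)=[C:3]1C` I have to make two bonds, the new bond C8-C3 and the new bond O4-C6. Nothing is drawn as cut outright. C8-N2 drops to a single bond, and C3-C6, a triple bond on the left, drops to a double bond. Reading the partners as a bench chemist reads them, C8 carries the acetyl group and N2 a methyl group. On the alkyne, C3 carries a methyl group and C6 the ring with two oxygens, and that ring stays as drawn on both sides.

The step drawn here, read from left to right, is a 1,3-dipolar cycloaddition of a nitrone to an alkyne.

The saddle point and the minima on both sides were optimised at B3LYP-D3(BJ)/def2-SVP. At the saddle point the reacting atoms form a ring of five atoms, and the carbonyl group on C8 is s-trans, with its oxygen on the side of its bond to C8 away from the double bond C8-N2. Every other level here is a single point on those geometries. A barrier I quote for this step is always a barrier at some level, and that leaves two questions. How high is it at each level? And how far does each single point stand from the geometry's own level?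

The setting, unless another is named: electronic energy, B3LYP-D3(BJ)/def2-SVP, the gas phase, with a barrier measured from the complex of the two partners. At the level of the optimisation, the calculation has a 17.0 kcal/mol barrier above the complex of the two partners, in electronic energy at B3LYP-D3(BJ)/def2-SVP in the gas phase. The first single point brings a 19.1 kcal/mol barrier above the complex of the two partners, in electronic energy at B3LYP-D3(BJ)/def2-TZVP//B3LYP-D3(BJ)/def2-SVP in the gas phase. The next one, with another functional, gives a 19.9 kcal/mol barrier above the complex of the two partners, in electronic energy at M06-2X/def2-TZVP//B3LYP-D3(BJ)/def2-SVP in the gas phase. A third functional appears at two basis sets, starting with an 18.8 kcal/mol barrier above the complex of the two partners, in electronic energy at ωB97X-D/def2-SVP//B3LYP-D3(BJ)/def2-SVP in the gas phase. Its second entry is a 21.3 kcal/mol barrier above the complex of the two partners, in electronic energy at ωB97X-D/def2-TZVP//B3LYP-D3(BJ)/def2-SVP in the gas phase.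

Now the whole step, from the minimum on one side of the path to the minimum on the other. The geometry's own level has a -37.1 kcal/mol reaction energy between the minima at the two ends of the path, in electronic energy at B3LYP-D3(BJ)/def2-SVP in the gas phase. Its single point comes to a -32.7 kcal/mol reaction energy between the minima at the two ends of the path, in electronic energy at B3LYP-D3(BJ)/def2-TZVP//B3LYP-D3(BJ)/def2-SVP in the gas phase. The next entry is a -39.8 kcal/mol reaction energy between the minima at the two ends of the path, in electronic energy at M06-2X/def2-TZVP//B3LYP-D3(BJ)/def2-SVP in the gas phase. The remaining two are a -44.2 kcal/mol reaction energy between the minima at the two ends of the path, in electronic energy at ωB97X-D/def2-SVP//B3LYP-D3(BJ)/def2-SVP in the gas phase and a -39.9 kcal/mol reaction energy between the minima at the two ends of the path, in electronic energy at ωB97X-D/def2-TZVP//B3LYP-D3(BJ)/def2-SVP in the gas phase.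

Back to the barrier, and to the distance of each single point from the starting level, in the same order. To begin with, set against B3LYP-D3(BJ)/def2-SVP, B3LYP-D3(BJ)/def2-TZVP//B3LYP-D3(BJ)/def2-SVP raises the barrier, counted from the complex of the two partners, by 2.1 kcal/mol; both barriers are in electronic energy in the gas phase. Next, set against B3LYP-D3(BJ)/def2-SVP, M06-2X/def2-TZVP//B3LYP-D3(BJ)/def2-SVP raises the barrier, counted from the complex of the two partners, by 2.9 kcal/mol; both barriers are in electronic energy in the gas phase. Then, set against B3LYP-D3(BJ)/def2-SVP, ωB97X-D/def2-SVP//B3LYP-D3(BJ)/def2-SVP raises the barrier, counted from the complex of the two partners, by 1.8 kcal/mol; both barriers are in electronic energy in the gas phase. And at the end of the series, set against B3LYP-D3(BJ)/def2-SVP, ωB97X-D/def2-TZVP//B3LYP-D3(BJ)/def2-SVP raises the barrier, counted from the complex of the two partners, by 4.3 kcal/mol; both barriers are in electronic energy in the gas phase.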